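`NN[C:8](=O)[C:7](=[O:4])[CH2:5]N`

Notes to self on one reaction step. Start with what sits where. C7 is a ketone carbon: it carries O4 as its carbonyl oxygen and has two carbon neighbours. On one side is C5, a methylene carbon bearing an amino group. On the other side is C8, the carbonyl carbon of a hydrazide, so two carbonyl groups stand side by side in the reactant. The reaction as drawn is `NN[C:8](=O)[C:7](=[O:4])[CH2:5]N>>[O+:4]#[C-:7].NN[C:8](=O)[CH2:5]N`.

Now read the two sides against each other. In the reactant the chain runs C5, C7, C8. In the hydrazide product it runs C5, C8, with C7 cut out of the middle. Three carbon-carbon bonds are involved: C5-C7 breaks, C8-C7 breaks, and C5-C8 forms. C7 leaves with O4 as carbon monoxide, `[C-]#[O+]`, and what stays behind is the hydrazide `N[CH2:5][C:8](=O)NN`. The amino group stays on C5, and the oxygen and the hydrazide nitrogens stay on C8.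

What would one expect from the structures alone? The forecaster reasoned that severing a carbon-carbon bond at a carbonyl carbon would be costly, with two adjacent carbonyl groups to rearrange and no catalyst on hand. It expected the amino group to help C5 bridge the two carbonyl carbons and to take some of that cost away. The forecaster argued, mistakenly, that the hydrazide nitrogens would make C8 a good acceptor for the incoming carbon; in fact the nitrogen on C8 donates its lone pair into that carbonyl group and makes C8 a poorer acceptor. From all this it guessed a figure for the barrier.

For the sequence, C5-C7 was expected to loosen first as C5 swung toward C8. The forecaster thought that C8-C7 would lengthen decisively only once C5 was essentially attached to C8. On the position of the saddle, the forecaster judged that reactant and products would be roughly level in energy. It concluded that the transition state should sit in the centre of the bond-changing stretch, neither clearly reactant-like nor product-like. The forecaster argued that the expulsion of carbon monoxide would be a motion distinct from the migration before it. The path should then run in two stages, the shift and then the release.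

Now to the calculation. The level is B3LYP-D3(BJ)/def2-SVP in the gas phase and the energies are given in electronic energy, unless something else is named; a barrier is counted from the minimum at the reactant end of the path. Charges are IAO charges and bond orders are Wiberg bond orders in the IAO basis.

Three distances carry this step: C5-C8, C5-C7 and C8-C7. Read all three, with their bond orders, at a point on the climb. 2% into the stretch of the path in which the bonds change, the electronic energy at B3LYP-D3(BJ)/def2-SVP in the gas phase stands at 24.0 kcal/mol above the minimum at the reactant end of the path; C5-C8 is 2.33 Å long (bond order 0.04), C5-C7 is 1.68 Å long (0.83), C8-C7 is 1.51 Å long (0.91).

Where on this stretch does the saddle come? The transition state comes at 41% of the stretch of the path in which the bonds change. The blind forecast that the transition state would be central does not hold: judged by how far the bond changes have come, the transition state is early.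

Next, the height of that saddle. The climb comes out as a barrier in electronic energy above the minimum at the reactant end of the path at B3LYP-D3(BJ)/def2-SVP in the gas phase that comes to 63.7 kcal/mol. Right beside it stands a barrier in electronic energy above the minimum at the reactant end of the path at ωB97M-V/def2-TZVP//B3LYP-D3(BJ)/def2-SVP in the gas phase that comes to 66.9 kcal/mol. On the height, the blind forecast of 55.0 kcal/mol for the barrier in electronic energy above the minimum at the reactant end of the path at B3LYP-D3(BJ)/def2-SVP in the gas phase lies 8.7 kcal/mol under the calculated value.

Which bond goes through its change where? The handy marker for each bond is the place on the stretch where it has covered the middle of its change. C5-C7 reaches half of its change at 26% of the stretch of the path in which the bonds change, C5-C8 reaches half of its change at 59% of that stretch, and C8-C7 reaches half of its change at 73% of that stretch. Along the path C5-C7 changes before C5-C8. What does the saddle itself show? At the transition state, C5-C8 is less advanced than C5-C7, and at the transition state, C8-C7 is less advanced than C5-C7. For the sequence of the two bonds that break, the blind forecast that C5-C7 would change before C8-C7 along the path holds: along the path C8-C7 lags behind C5-C7.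

And the shape of the path as a whole? The forecast that the path would run in two stages does not hold: the path runs in one stage.

One more point, on the far side of the saddle, with the same three distances to read and C8-C7 as the one to look at closely. 75% into the stretch of the path in which the bonds change, the electronic energy at B3LYP-D3(BJ)/def2-SVP in the gas phase stands at 44.9 kcal/mol above the minimum at the reactant end of the path; C5-C8 is 1.76 Å long (bond order 0.71), C5-C7 is 2.52 Å long (0.07), C8-C7 is 1.85 Å long (0.42).

The point at 75% of that stretch is not the path's end: its energy stands 39.6 kcal/mol above the minimum at the product end of the path. The calculation closes with a 5.3 kcal/mol reaction energy in electronic energy between the minima at the two ends of the path at B3LYP-D3(BJ)/def2-SVP in the gas phase. On the same geometries the more reliable ωB97M-V/def2-TZVP gives this step a reaction energy of -2.1 kcal/mol. In electronic energy the step is therefore downhill, not uphill.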